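What does each molecule bring to this step, and which bonds are new in the product?

Let us take it slowly and start with the drawing: `C[C:5](C)=[S+:7][O-:1].c1coc([C:6]#[CH:8])n1>>C[C:5]1(C)[S:7][O:1][C:6](c2ncco2)=[CH:8]1`. C5 carries two methyl groups. C6 carries an oxazole ring, attached through the ring carbon that lies between the ring oxygen and the ring nitrogen. C8 carries one hydrogen.

The step drawn here, read from left to right, is a 1,3-dipolar cycloaddition of a sulfine (a thiocarbonyl oxide) to an alkyne.

Now look at each molecule in turn. The sulfine `C[C:5](C)=[S+:7][O-:1]` has a double bond from C5 to S7, and S7 is also bonded to O1. S7 has a formal positive charge and O1 a formal negative charge. The alkyne `[CH:8]#[C:6]c1ncco1` has a triple bond between C6 and C8, at the end of the chain.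

On the product side there is one neutral molecule, `C[C:5]1(C)[CH:8]=[C:6](c2ncco2)[O:1][S:7]1`, and the formal charges on S7 and O1 are gone. Two new bonds form, C5-C8 and O1-C6, and they close a five-membered ring of C5, S7, O1, C6 and C8. In that ring, C5-S7 drops to a single bond, and C8-C6 drops to a double bond.

One set of geometries, optimised at B3LYP-D3(BJ)/def2-SVP, serves both levels; electronic energies in the gas phase are used throughout; reaction energies are differences between the separate, relaxed molecules of the two sides. For this step the calculation gives a reaction energy of -54.4 kcal/mol at B3LYP/def2-SVP and of -60.9 kcal/mol at B3LYP-D3(BJ)/def2-SVP; that is a shift of -6.5 kcal/mol. In this class, with 679 steps counted, shifts run from -10.6 kcal/mol to -6.5 kcal/mol in eight cases of ten, with a median of -8.7 kcal/mol; this step is among those counted and lies at the upper end of that span. Given a further step of the class, take 8.7 kcal/mol off its reaction energy at B3LYP/def2-SVP to estimate the one at B3LYP-D3(BJ)/def2-SVP; 2.2 kcal/mol is the margin, that span's farthest reach from its median; it is the shift's spread that the margin measures: how near either level comes to the true value is another matter. Applied to this step, the rule turns -54.4 kcal/mol into -63.1 kcal/mol (less 8.7 kcal/mol); the calculation at B3LYP-D3(BJ)/def2-SVP has -60.9 kcal/mol, a gap of 2.2 kcal/mol, inside the margin. A basis as small as def2-SVP describes oxidised sulfur poorly. B3LYP-D3(BJ)/def2-SVP puts this step's reaction energy too low: on the same geometries ωB97M-V/def2-TZVP gives -50.3 kcal/mol.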